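Let us start with what the drawing tells us. The reactant is `C[C:8](N[NH:2][C:9](=O)O)=[O:5]` and the product is `C[C:8]1([O:5][C:9](=O)O)N[NH:2]1`. N2 leaves the carbon C9 of the carbamic acid end, so N2-C9 breaks. N2 then attaches to C8, the acetyl carbon, so N2-C8 forms, and with the other nitrogen already on C8 that closes a three-membered ring in the product. O5, drawn as a double bond to C8 at the start, picks up C9, so C9-O5 forms, and C8-O5 drops to a single bond. At the saddle point the reacting atoms N2, C8, O5 and C9 make a ring of four atoms. Which other reactions change these same bonds, and what do they tell us before we look at this case itself?

The class is defined by the bonds that form, break and change their bond order (N2-C8 and C9-O5 form, N2-C9 breaks, and C8-O5 changes its bond order), by one reactant molecule and by the RGD1 data set, computed anew at B3LYP-D3(BJ)/def2-SVP; nothing else is shared by rule. The numbers of the class are counted over the 33 reactions of this class from the RGD1 data set that we have computed anew, each with a path of our own that joins its two ends.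

We begin with geometry. How long are the changing bonds at the saddle points of that collection? For the new bond to nitrogen we have a median N2-C8 length of 1.49 Å at the transition states of the class. At the stretched end of the spread we find a 90th-percentile C9-O5 length of 1.90 Å and a 90th-percentile N2-C9 length of 1.91 Å.

What does the card then say for our own molecule? For the ring-closing bond, the class card's estimate of 1.49 Å for N2-C8 at the transition state, made without this reaction, came out 0.01 Å too short. For the migrating carbon's new partner, the class card's estimate of 1.82 Å for C9-O5 at the transition state, made without this reaction, came out 0.07 Å too long. For the bond it gives up, the class card's estimate of 1.73 Å for N2-C9 at the transition state, made without this reaction, came out 0.10 Å too long. The optimised saddle point itself has 1.50 Å for N2-C8 and 1.75 Å for C9-O5 and 1.63 Å for N2-C9 at the transition state.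

Lengths alone do not tell us how far a bond has come, and for that we need a convention: by bond order is meant the Wiberg bond order in the IAO basis, at B3LYP-D3(BJ)/def2-SVP. Which of the two new bonds has come further? By that measure, at the transition state, N2-C8 is further along than C9-O5. And the transfer of C9 from nitrogen to oxygen, how is it balanced? Here C9-O5 and N2-C9 are about equally far along at the transition state. Where on the path does this geometry lie? In the calculation, the saddle point is central.

Now to the energies, and we fix our terms once: the level is ωB97M-V/def2-TZVP//B3LYP-D3(BJ)/def2-SVP in the gas phase and the energies are given in electronic energy, unless something else is named; a barrier is counted from the minimum at the reactant end of the path. How high does the collection sit? Our anchor is a median barrier of the class of 67.8 kcal/mol in electronic energy above the minimum at the reactant end of the path. Beside it stands a median reaction energy of the class of 32.7 kcal/mol in electronic energy.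

How does that translate to our molecule? As it turns out, the class card's estimate of 67.7 kcal/mol for the barrier in electronic energy above the minimum at the reactant end of the path at ωB97M-V/def2-TZVP//B3LYP-D3(BJ)/def2-SVP in the gas phase, made without this reaction, came out 3.8 kcal/mol too low. How trustworthy is such a card across its own collection? The count over the collection gives a mean absolute error of 6.2 kcal/mol for the card's own estimate of the barrier in electronic energy (the median of the other members), each member left out in turn, and for 15% of the members the left-out estimate lies within two kcal/mol of the calculated barrier.

Finally we write this reaction's own values on the board. From one end of the path to the other we get a reaction energy of 34.5 kcal/mol in electronic energy between the minima at the two ends of the path at ωB97M-V/def2-TZVP//B3LYP-D3(BJ)/def2-SVP in the gas phase. The climb to the four-atom ring comes out as a barrier of 71.5 kcal/mol in electronic energy above the minimum at the reactant end of the path at ωB97M-V/def2-TZVP//B3LYP-D3(BJ)/def2-SVP in the gas phase.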